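The first thought on seeing `O=[N+]([O-])c1ccc[c:8]([C:5](=[O:3])[N-:2][Cl:4])c1>>O=[N+]([O-])c1ccc[c:8]([N:2]=[C:5]=[O:3])c1.[Cl-:4]` would be of a nitrogen with a negative charge beside a chlorine that is a good leaving group. The step drawn here, read from left to right, is a Hofmann rearrangement of an N-haloamide anion to an isocyanate and a halide ion. In the anion the ring carbon C8 carries C5, C5 is double-bonded to O3 and single-bonded to N2, and N2 carries Cl4. A nitro group stands on the six-membered ring, meta to C8. In the products N2 stands on C8, C5 lies between N2 and O3 in the isocyanate, and chloride has left. Read from the drawing, C8-N2 forms, C8-C5 and N2-Cl4 break, and C5-N2 rises to a double bond.

The forecaster reasoned that stretching the nitrogen-chlorine bond would leave an electron-deficient nitrogen. The aryl ring was expected to migrate to that nitrogen with its bonding pair and to behave like a nucleophile attacking it. The forecaster argued that the nitro group would withdraw electron density inductively and make the ipso carbon a poorer donor. That should make migration harder than for an unsubstituted ring and push the barrier up. The anionic nitrogen and the leaving ability of chlorine should pull the other way. The forecaster judged that these two effects would settle the height of the barrier between them. At the saddle point N2-Cl4 should be stretched considerably beyond its normal length. C8-N2 should still be far from formed. The forecaster concluded that the transition state would be central, since chloride loss should be fairly advanced and aryl migration only midway.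

In the calculation the saddle point has a single imaginary frequency of 487i cm-1. Of the stretching of the three forming and breaking bonds in the imaginary mode, N2-Cl4 makes up 46%, and of the stretching of the three forming and breaking bonds in the imaginary mode, C8-N2 makes up 46%. Of the stretching of the three forming and breaking bonds in the imaginary mode, C8-C5 makes up 8%.

The bond to chlorine comes next. The optimised anion has an N2-Cl4 distance of 1.79 Å at the reactant end of the path, and the saddle point has an N2-Cl4 distance of 2.42 Å at the transition state. The forecast of 2.30 Å for N2-Cl4 came out 0.12 Å too short, which counts as a hit. The new bond to the ring ends at a C8-N2 distance of 1.39 Å at the product end of the path, and the saddle point has a C8-N2 distance of 1.93 Å at the transition state. The forecast of 2.02 Å for C8-N2 came out 0.09 Å too long, which counts as a hit. For the bond that the ring leaves, the structures have a C8-C5 distance of 1.52 Å at the reactant end of the path and a C8-C5 distance of 1.63 Å at the transition state.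

How far have the bonds come at this point? Charges are IAO charges and bond orders are Wiberg bond orders in the IAO basis, at B3LYP-D3(BJ)/ma-def2-SVP (with p functions on hydrogen). The saddle point has C8-N2 with a bond order of 0.35 at the transition state, C8-C5 with a bond order of 0.65 and N2-Cl4 with a bond order of 0.32. Around C5 the structure has C5-N2 with a bond order of 1.65 and O3-C5 with a bond order of 1.59. C8-N2 has made 32% of its change in bond order, and C8-C5 has made 32% of its change in bond order. N2-Cl4 has made 66% of its change in bond order. On average the three forming and breaking bonds stand at 43% of their change in bond order. As for the look of the saddle point, the blind forecast that the transition state would be central holds: the transition state is central. The path runs in one stage. The structure carries a synchronicity of 0.73 at the transition state. At the transition state, C8-N2 is less advanced than N2-Cl4, and at the transition state, N2-Cl4 is further along than C8-C5. Along the path N2-Cl4 changes before C8-N2, and along the path C8-C5 lags behind N2-Cl4.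

The atoms tell their part of the story through their charges. The chlorine atom carries a charge of -0.10 e on Cl4 at the reactant end of the path and then a charge of -0.71 e on Cl4 at the transition state. The nitrogen atom carries a charge of -0.54 e on N2 at the reactant end of the path and then a charge of -0.33 e on N2 at the transition state. The migrating ring carbon carries a charge of -0.02 e on C8 at the reactant end of the path and then a charge of 0.03 e on C8 at the transition state.

The energies of the step come next. The level is ωB97M-V/def2-TZVP//B3LYP-D3(BJ)/ma-def2-SVP (with p functions on hydrogen) in a conductor-like polarizable continuum model of water and the energies are given in electronic energy, unless something else is named; a barrier is counted from the reactant at its lowest located minimum; the geometries were optimised in that medium too. Over the whole step the calculation gives a reaction energy of -33.1 kcal/mol in electronic energy between the separate, relaxed molecules of the two sides at ωB97M-V/def2-TZVP//B3LYP-D3(BJ)/ma-def2-SVP (with p functions on hydrogen) in a conductor-like polarizable continuum model of water. Turning to the barrier, going from the gas phase to a conductor-like polarizable continuum model of water at B3LYP-D3(BJ)/ma-def2-SVP (with p functions on hydrogen), both on the geometries optimised in a conductor-like polarizable continuum model of water, in electronic energy, lowers the barrier, counted from the reactant at its lowest located minimum, by 8.2 kcal/mol. What remains is the height of the barrier itself. Keeping the structures of the saddle point and of the minima on both sides as B3LYP-D3(BJ)/ma-def2-SVP (with p functions on hydrogen) gave them, the barrier in electronic energy above the reactant at its lowest located minimum in a conductor-like polarizable continuum model of water is 17.4 kcal/mol at B3LYP-D3(BJ)/ma-def2-SVP (with p functions on hydrogen), 19.3 kcal/mol at B3LYP-D3(BJ)/def2-TZVP, 25.3 kcal/mol at M06-2X/def2-TZVP, 22.5 kcal/mol at PBE0-D3(BJ)/def2-TZVP and 24.6 kcal/mol at ωB97M-V/def2-TZVP. The blind forecast of 24.0 kcal/mol for the barrier in electronic energy above the reactant at its lowest located minimum at ωB97M-V/def2-TZVP//B3LYP-D3(BJ)/ma-def2-SVP (with p functions on hydrogen) in a conductor-like polarizable continuum model of water came out 0.6 kcal/mol too low, which counts as a hit.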